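The question is which bonds change in the step `C[C:9]1=[C:6](Oc2ccccc2)[CH2:10][CH:8]=[CH:1][CH2:11]1>>C[c:9]1[c:6](Oc2ccccc2)[cH:10][cH:8][cH:1][cH:11]1.[H][H]`, and how high its barrier stands.

The step drawn here, read from left to right, is a loss of dihydrogen from a cyclohexa-1,4-diene to an arene.

The bond to be made is H10-H11, and the bonds to be broken are H10-C10 and C11-H11. The reactant is a six-membered carbocycle with double bonds at C6-C9 and C1-C8. C9 bears a methyl group, and C6 bears a phenoxy group, whose oxygen links the ring to an unsubstituted phenyl ring. C10 and C11 are the two methylene carbons, opposite each other in the ring: C10 is bonded to C6 and C8, C11 to C9 and C1, and each of the two carries one further hydrogen besides H10 or H11. The products are dihydrogen, made of H10 and H11, and a diaryl ether, with the methyl group and the oxygen on the neighbouring ring carbons C9 and C6. In its six-membered arene ring, C10-C6, C10-C8, C9-C11 and C11-C1 gain double-bond character, and C6-C9 and C1-C8 stand as arene ring bonds in place of the drawn double bonds.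

A solvent model enters by single points alone, on the geometries optimised in the gas phase; as its zero a barrier has the reactant at its lowest located minimum; barriers are told in electronic energy, at B3LYP-D3(BJ)/def2-SVP. For this step the calculation gives a barrier of 48.2 kcal/mol in a conductor-like polarizable continuum model of acetonitrile and of 48.4 kcal/mol in the SMD (solvation model based on density) continuum model of acetonitrile: a change of +0.2 kcal/mol. Among the steps counted for the class, 117 in all, the median shift of the barrier is +0.3 kcal/mol; eight of ten lie between +0.2 kcal/mol and +0.3 kcal/mol; this step belongs to those counted and lies at the lower edge of that span. When a further step of the class is taken up, add 0.3 kcal/mol to the value in the conductor-like model of acetonitrile, and the result estimates that step's barrier in the SMD model of acetonitrile; the margin that goes with the estimate is 0.1 kcal/mol, the farthest that the span runs from its median; what the margin covers is the shift's spread among the counted steps, not a model's error. Taking this step as the case, 48.2 kcal/mol plus 0.3 kcal/mol is 48.5 kcal/mol, and the calculation in the SMD model of acetonitrile has 48.4 kcal/mol, so that 0.1 kcal/mol lies between the two, inside the margin; had nothing been added, 0.2 kcal/mol would lie between the two.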